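Start with the groups around the reacting atoms, and read them straight from the drawing: `O=[S:9]1(=O)[CH2:8][C:6](C(F)(F)F)=[CH:3][C@H:1]1c1ccccc1>>O=[S:9]=O.FC(F)(F)[C:6](=[CH2:8])/[CH:3]=[CH:1]/c1ccccc1`. A phenyl group sits on C1, which also carries one hydrogen and a drawn configuration. A trifluoromethyl group sits on C6, next to the methylene carbon C8. The two carbons bound to sulfur are different, then: you have a phenyl group at one end, two hydrogens at the other, and the trifluoromethyl group one atom along from C8.

The step drawn here, read from left to right, is a cheletropic loss of sulfur dioxide from a 3-sulfolene to a diene.

What do you have on the left? One molecule, a five-membered ring that holds a sulfur atom and one carbon-carbon double bond. Its sulfur, S9, carries two oxygens and is tied to C1 and to C8, and the double bond of the ring is C6-C3.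

What do you have on the right? Two molecules: sulfur dioxide, `O=S=O`, and the open-chain diene `C=C(/C=C/c1ccccc1)C(F)(F)F`. Every atom of the left side appears in one of these two.

Which bonds are gone? C8-S9 breaks and C1-S9 breaks, and S9 ends up with its two oxygens in the small molecule. Which bonds are new? C8-C6 rises to a double bond, and C3-C1 rises to a double bond, while C6-C3 drops to a single bond. In the diene, C8 is a methylene end and C1 is no stereocentre. C3-C1 is drawn with C6 and the phenyl group on opposite sides.

Everything here is at B3LYP-D3(BJ)/def2-SVP in the gas phase, the geometries and harmonic frequencies too; each reaction energy is the difference between the separate, relaxed molecules of the two sides: what the product side has, less what the reactant side has; throughout this class one molecule becomes two; 298.15 K, every species an ideal gas at 1 atm. The correction of this step is -15.9 kcal/mol: its reaction energy is 4.7 kcal/mol in electronic energy and -11.2 kcal/mol in free energy. The entropy term alone comes to -13.8 kcal/mol: two molecules move and turn freely where one did, and what was vibration is now free motion; zero-point energy and thermal enthalpy make up the other -2.1 kcal/mol of the correction. Over all 8,144 computed steps in which one molecule becomes two, whatever their class, none larger than 24 non-hydrogen atoms, the median of the corrections is -15.1 kcal/mol and four in five fall between -17.1 kcal/mol and -13.3 kcal/mol; for a similar step of a class not counted here: take 15.1 kcal/mol off its electronic reaction energy; margin 2.0 kcal/mol. That margin comes from the steps counted, most of which lose a small molecule, and does not hold for every class: many steps that split a molecule take off about 18 kcal/mol. -16.5 kcal/mol is the median correction of 493 counted steps of this one class; four in five of them lie from -17.4 kcal/mol to -15.9 kcal/mol; this step's own correction lies at the upper end of that range. On a further step of the class the estimate of the reaction energy in free energy is its electronic reaction energy less 16.5 kcal/mol, give or take 0.9 kcal/mol, that range's farthest reach from its median; what the margin covers is the correction's spread, not the error of a reaction energy. The coarser rule, worked on this step, gives -10.4 kcal/mol where the calculation has -11.2 kcal/mol: 0.8 kcal/mol apart, inside the coarser rule's margin of 2.0 kcal/mol. The class's rule on this step: 4.7 kcal/mol less 16.5 kcal/mol gives -11.8 kcal/mol, 0.6 kcal/mol from the computed -11.2 kcal/mol, inside the class's margin of 0.9 kcal/mol; on this step the class's rule is the closer of the two. This step's electronic reaction energy is better taken from ωB97M-V/def2-TZVP, which on the same geometries gives +14.4 kcal/mol.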